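The forecaster thought at once of a sigmatropic shift running through a single cyclic transition state. The reactant `C1COC(/[CH:4]=[CH:7]\[CH2:9][O:2][CH:1]=[CH2:6])O1` carries a vinyl ether unit, C6, C1 and O2, joined through the methylene carbon C9 to the alkene of C7 and C4. The drawn structures fix what has to happen. C6-C4 forms and O2-C9 breaks. C1-O2 rises to a double bond and C9-C7 rises to a double bond, while C6-C1 drops to a single bond and C7-C4 drops to a single bond. The product `C1COC([C@@H:4]([CH2:6][CH:1]=[O:2])[CH:7]=[CH2:9])O1` is an aldehyde with a terminal vinyl group. The dioxolane ring, five atoms as drawn, hangs on C4 on both sides of the equation. The reacting atoms close a ring of six atoms at the saddle point, and the arrangement treated here is the boat.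

The forecaster reasoned that the acetal group on C4 would hamper the approach of C6. It thought that the acetal oxygens should neither speed nor slow a rearrangement that it pictured as fairly nonpolar. The forecaster argued that the boat would place the two three-atom fragments eclipsed over one another, and it expected a penalty for that relative to a chair. It assumed that the cis geometry of the alkene would soften part of this penalty, in the mistaken belief that the acetal group could point outward; a cis alkene in fact holds that group in the inward, pseudo-axial position. The barrier was therefore expected to lie somewhat above the value that the forecaster thought typical of a simple chair rearrangement of this kind. For the geometry the forecaster expected the breaking carbon-oxygen bond to be stretched moderately and the forming carbon-carbon bond to be still long. It thought that the boat should compress the forming distance slightly. The forecaster judged that bond order would be transferred to about the midpoint, so that the transition state should stand midway between reactant and product.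

The breaking bond comes up for inspection at the start of the computed geometry. The optimised path has O2-C9 at 1.42 Å at the reactant end of the path, and at the saddle point the same bond appears as O2-C9 at 1.97 Å at the transition state. For this distance, the forecast of 1.95 Å for O2-C9 came out 0.02 Å too short, which counts as a hit. The other end of the six-atom ring is the new carbon-carbon contact, for which the calculation finds C6-C4 at 2.45 Å; it ends as C6-C4 at 1.53 Å at the product end of the path. The blind forecast of 2.25 Å for C6-C4 at the transition state came out 0.20 Å too short.

How high is the saddle point? A convention is needed for the energies: barriers are counted from the reactant at its lowest located minimum; unless something else is named they are given in electronic energy, in the gas phase, at ωB97X-D/def2-TZVP//B3LYP-D3(BJ)/def2-SVP. With several functionals on one set of geometries, keeping the structures of the saddle point and of the minima on both sides as B3LYP-D3(BJ)/def2-SVP gave them, the barrier in electronic energy above the reactant at its lowest located minimum in the gas phase is 33.4 kcal/mol at B3LYP-D3(BJ)/def2-SVP, 40.2 kcal/mol at M06-2X/def2-TZVP, 35.0 kcal/mol at PBE0-D3(BJ)/def2-TZVP, 40.9 kcal/mol at ωB97X-D/def2-SVP and 39.0 kcal/mol at ωB97X-D/def2-TZVP. On the height of the saddle point, the blind forecast of 33.0 kcal/mol for the barrier in electronic energy above the reactant at its lowest located minimum at ωB97X-D/def2-TZVP//B3LYP-D3(BJ)/def2-SVP in the gas phase came out 6.0 kcal/mol too low. The product side is reached with a -21.9 kcal/mol reaction energy in electronic energy between the separate, relaxed molecules of the two sides at ωB97X-D/def2-TZVP//B3LYP-D3(BJ)/def2-SVP in the gas phase. The surroundings can be changed as well: going from the gas phase to the SMD (solvation model based on density) continuum model of acetonitrile at B3LYP-D3(BJ)/def2-SVP, in electronic energy, lowers the barrier, counted from the reactant at its lowest located minimum, by 1.6 kcal/mol.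

What remains is the place of the saddle point along the bond changes. Here the bond orders are of Wiberg's kind, in the IAO basis and the charges are IAO charges, at B3LYP-D3(BJ)/def2-SVP. The saddle point has C6-C4 with a bond order of 0.27 at the transition state and O2-C9 with a bond order of 0.40. Among the four bonds that only change their order, the saddle point shows C1-O2 with a bond order of 1.41 and C9-C7 with a bond order of 1.40, then C6-C1 with a bond order of 1.53 and C7-C4 with a bond order of 1.52. Expressed as progress, O2-C9 has made 58% of its change in bond order, and C6-C4 has made 28% of its change in bond order. As to the sequence, along the path O2-C9 changes before C6-C4, and along the path the bonds change in one stage. The analysis also returns a synchronicity of 0.65 at the transition state. On average the two forming and breaking bonds stand at 43% of their change in bond order at the transition state. Regarding the position of the saddle point, the blind forecast that the transition state would be central holds: the transition state is central.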